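Look at the groups around the reacting atoms in `C/[C:5]([CH3:9])=[C:1](\c1ccncc1)[CH:2]=[O:6]>>C[C:5](=[CH2:9])/[C:1](c1ccncc1)=[CH:2]\[OH:6]`. As drawn, from left to right, this step is a [1,5] sigmatropic shift of hydrogen from a methyl group, cis to the carbonyl group, to the oxygen of an enone or enal, giving a dienol. What is the molecule on the left? It is an enal: the aldehyde carbon C2, double-bonded to O6 and carrying one hydrogen, is joined to C1, and C1 is double-bonded to C5. What else sits on those two alkene carbons? C1 carries a pyridine ring, joined through the ring carbon opposite the ring nitrogen, and C5 carries two methyl groups, one of them C9 with its hydrogen H9. Neither C1 nor C5 bears a hydrogen of its own. And the molecule on the right? It is the dienol: O6 carries the former H9 as a hydroxyl group on C2, C2 is double-bonded to C1, and C5 is double-bonded to C9, which has become a methylene end. Which bonds are new, and which are gone? H9 passes from C9 to O6: H9-C9 breaks and H9-O6 forms. You can read the rest off the drawing. C9-C5 rises to a double bond, C5-C1 drops to a single bond, C1-C2 rises to a double bond, and C2-O6 drops to a single bond. Reaction energies are differences between the reactant and the product, each at its lowest located minimum; all energies are electronic energies in the gas phase; both levels are run on one set of geometries, from B3LYP-D3(BJ)/def2-SVP. For this step the calculation gives a reaction energy of 4.5 kcal/mol at M06-2X/def2-TZVP and of 6.3 kcal/mol at ωB97M-V/def2-TZVP: the reaction energy shifts by +1.8 kcal/mol. Within the class, over 153 counted steps, shifts run from +1.5 kcal/mol to +2.0 kcal/mol in eight cases of ten, with a median of +1.8 kcal/mol; this step, one of those counted, lies inside that span. For a further step of this class, the class's rule gives that step's reaction energy at ωB97M-V/def2-TZVP as the one at M06-2X/def2-TZVP plus 1.8 kcal/mol; 0.3 kcal/mol is the margin (how far that span reaches from its median); what the margin covers is the shift's spread among the counted steps, not the error of either level. Worked on this step, 4.5 kcal/mol plus 1.8 kcal/mol makes 6.3 kcal/mol: the value at ωB97M-V/def2-TZVP, to the tenth.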